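The task is to follow the reaction `C1CC[CH:4]=[N+:9]([O-:5])C1.C/[CH:1]=[CH:3]\[N+](=O)[O-]>>C[C@H:1]1[C@H:4]2CCCC[N:9]2[O:5][C@H:3]1[N+](=O)[O-]` along its path, to the place of its transition state and the height of its barrier.

C4-C1 and O5-C3 are the two bonds that have to be made, and no bond is drawn as broken outright. C4-N9, a double bond on the left of the arrow, drops to a single bond. C1-C3, likewise a double bond on the left, drops to a single bond. As drawn, from left to right, this step is a 1,3-dipolar cycloaddition of a nitrone to an alkene.

The left-hand molecule is a six-membered ring that holds N9. This nitrogen carries O5 and the formal positive charge, and O5 carries the formal negative charge. C4 is the ring carbon joined to N9 by the double bond. In the right-hand molecule, C1 bears a methyl group and C3 bears a nitro group, and these two groups are drawn cis across C1-C3. C4 ends up bonded to C1 and O5 ends up bonded to C3, so a new ring closes. The product as drawn has a five-membered ring of C1, C3, O5, N9 and C4, fused to the six-membered ring along C4-N9. The methyl group stays on C1 and the nitro group stays on C3.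

The transition state on this path is endo, with the nitro group as the reference group. Along the path the bonds change in one stage.

Unless something else is named, barriers are counted from the complex of the two partners and given in electronic energy, in the gas phase, at B3LYP-D3(BJ)/def2-SVP. By bond order is meant the Wiberg bond order in the IAO basis.

The two pairs of atoms to watch are C4 with C1 and O5 with C3. 1% of the way along the stretch of the path in which the bonds change, the electronic energy at B3LYP-D3(BJ)/def2-SVP in the gas phase lies 7.4 kcal/mol above the complex of the two partners; C4-C1 measures 2.77 Å (bond order 0.06), O5-C3 measures 2.58 Å (0.06).

Where does the transition state lie? The transition state comes at 54% of the stretch of the path in which the bonds change.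

How high is the barrier at that point? The calculation gives a 17.6 kcal/mol barrier in electronic energy above the complex of the two partners at B3LYP-D3(BJ)/def2-SVP in the gas phase. Beside it stands a 20.6 kcal/mol barrier in electronic energy above the complex of the two partners at ωB97M-V/def2-TZVP//B3LYP-D3(BJ)/def2-SVP in the gas phase.

How far have the two forming bonds come at the transition state? The two forming bonds have made 42% of their change in bond order at the transition state, on average: by that measure (under 40% early, over 60% late) it is central; where it lies on the way, in per cent of the stretch, is another measure.

Further along the path, the atoms to look at are again C4 and C1, then O5 and C3. 74% of the way along the stretch of the path in which the bonds change, the electronic energy at B3LYP-D3(BJ)/def2-SVP in the gas phase lies 11.0 kcal/mol above the complex of the two partners; C4-C1 measures 1.78 Å (bond order 0.79), O5-C3 measures 1.86 Å (0.60).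

From the point at 74% of that stretch the energy has 27.8 kcal/mol yet to fall to the minimum at the product end of the path. The calculation puts the step at a reaction energy that comes to -16.8 kcal/mol in electronic energy between the minima at the two ends of the path at B3LYP-D3(BJ)/def2-SVP in the gas phase.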